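In `C[Si:6](C)(C)[N:5](c1cccc(C#N)c1)[CH:9]=[O:1]>>C[Si:6](C)(C)[O:1]/[CH:9]=[N:5]/c1cccc(C#N)c1`, the bond to be made is Si6-O1 and the bond to be broken is Si6-N5. The step drawn here, read from left to right, is a 1,3-shift of a silyl group from nitrogen to oxygen. The reactant is a silylated formamide. Its nitrogen, N5, has three neighbours: the silicon Si6, the formyl carbon C9 and a carbon of a benzene ring. That ring bears a cyano group meta to N5. Besides N5, Si6 carries three methyl groups, which make up a trimethylsilyl group. C9 carries one hydrogen and is doubly bonded to O1, the one oxygen atom of the molecule. N5, C9 and O1 form a three-atom chain, and in the reactant Si6 stands at the N5 end of it. The product is a silyl formimidate, an isomer of the reactant, and in it Si6 stands at the O1 end of the same chain. O1 is now a two-coordinate oxygen that links Si6 to C9. N5-C9 rises to a double bond, and C9-O1 drops to a single bond. N5 has two neighbours in the product, C9 and the ring carbon. The neighbours of C9 are N5, O1 and its hydrogen. Across the double bond, the drawing places O1 and the benzene ring on opposite sides. Electronic energies in the gas phase are used throughout; a reaction energy is the difference between the reactant and the product, each at its lowest located minimum; the geometries come from B3LYP-D3(BJ)/def2-SVP and stay the same at both levels. This step's reaction energy reads 1.5 kcal/mol at B3LYP-D3(BJ)/def2-SVP and -0.3 kcal/mol at ωB97M-V/def2-TZVP; that is a shift of -1.8 kcal/mol; the two levels give the reaction energy opposite signs. Over 198 counted steps of this class, the median shift is -1.7 kcal/mol, with eight of ten between -2.9 kcal/mol and -1.3 kcal/mol; among those counted, this step lies inside that span. For a further step in this class, the estimate of the reaction energy at ωB97M-V/def2-TZVP is the value at B3LYP-D3(BJ)/def2-SVP less 1.7 kcal/mol, allowing 1.2 kcal/mol (how far that span reaches from its median); the margin is on the shift between the two levels alone, not on how accurate either level is. On this step: 1.5 kcal/mol less 1.7 kcal/mol gives -0.2 kcal/mol, against -0.3 kcal/mol at ωB97M-V/def2-TZVP; the difference, 0.1 kcal/mol, is inside the margin.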